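As drawn, the reaction `Cl/[CH:2]=[CH:1]\[CH:9]=[CH2:3].c1coc([CH:6]=[O:7])n1>>Cl[C@@H:2]1[CH:1]=[CH:9][CH2:3][C@@H:6](c2ncco2)[O:7]1` brings the diene `[CH2:3]=[CH:9]/[CH:1]=[CH:2]\Cl` together with the aldehyde `[O:7]=[CH:6]c1ncco1`. Chlorine sits on C2 at one end of the diene, and C3 at the other end carries only hydrogens. C3-C6 forms and C2-O7 forms. In the same step C9-C1 rises to a double bond, while C3-C9, C1-C2 and C6-O7 each drop to a single bond. The second reaction takes `[O:7]=[CH:6]C(F)F` as its aldehyde. The one change is the group on C6: oxazol-2-yl in one member, difluoromethyl in the other. C6 is the carbonyl carbon and gains a bond, placing the changed group directly on a reacting atom.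

The forecaster reasoned that the difluoromethyl group would pull electron density out of the carbonyl and would make C6 very electrophilic. It expected conjugation with the carbonyl to stabilise the oxazol-2-yl aldehyde, and it reasoned that C6 would give part of this up on rehybridizing. The forecaster concluded that the difluoromethyl member would have the lower barrier, and it guessed how wide the gap would be.

Energies are given in electronic energy at ωB97M-V/def2-TZVP//B3LYP-D3(BJ)/def2-SVP in the gas phase and a barrier is counted from the separated molecules, unless something else is named. The blind forecast that the difluoromethyl member would have the lower barrier holds: the barrier in electronic energy above the separated molecules at ωB97M-V/def2-TZVP//B3LYP-D3(BJ)/def2-SVP in the gas phase for the oxazol-2-yl member, 28.6 kcal/mol, is higher than that for the difluoromethyl member, 24.8 kcal/mol. Between the two members, the barrier in electronic energy above the separated molecules at ωB97M-V/def2-TZVP//B3LYP-D3(BJ)/def2-SVP in the gas phase of the oxazol-2-yl member lies 3.8 kcal/mol above that of the difluoromethyl member. The blind forecast of 3.0 kcal/mol for the gap by which the difluoromethyl member would lie below the other, both barriers taken in electronic energy above the separated molecules at ωB97M-V/def2-TZVP//B3LYP-D3(BJ)/def2-SVP in the gas phase, came out 0.8 kcal/mol too small, which counts as a hit.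

Now the transition states themselves. By bond order is meant the Wiberg bond order in the IAO basis, by charge the IAO charge, at B3LYP-D3(BJ)/def2-SVP. The transition state is early in both members, and the two members are about the same in the mean share of their change in bond order that the two forming bonds have made, the charge on C3, the charge on C2 and the charge on C6, all at the transition state. The changed group stands on C6, and the bond that C6 makes to the diene is C3-C6. Within the difluoromethyl member, C3-C6 is further along than C2-O7 at the transition state of the difluoromethyl member. The next question is how evenly the two new bonds form, and the synchronicity at the transition state of the oxazol-2-yl member, 0.97, is larger than that at the transition state of the difluoromethyl member, 0.80. O7 is the carbonyl atom that closes onto C2, and the charge on O7 at the transition state of the oxazol-2-yl member, -0.41 e, is more positive than that at the transition state of the difluoromethyl member, -0.44 e.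

At the end of the step, the reaction energy in electronic energy between the separate, relaxed molecules of the two sides at ωB97M-V/def2-TZVP//B3LYP-D3(BJ)/def2-SVP in the gas phase for the difluoromethyl member, -38.2 kcal/mol, is lower than that for the oxazol-2-yl member, -32.6 kcal/mol. Last comes a second pair of barriers, and the barrier in electronic energy above the separated molecules at B3LYP-D3(BJ)/def2-SVP in the gas phase for the difluoromethyl member, 17.9 kcal/mol, is lower than that for the oxazol-2-yl member, 23.3 kcal/mol.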